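Bonds to make and break, by label, in `CC(C)/[C:1](C)=[S+:7]/[O-:5].FC(F)(F)[C:3]#[CH:9]>>CC(C)[C@@:1]1(C)[S:7][O:5][C:3](C(F)(F)F)=[CH:9]1`: C1-C9 and O5-C3 have to form, and no bond breaks outright. As drawn, from left to right, this step is a 1,3-dipolar cycloaddition of a sulfine (a thiocarbonyl oxide) to an alkyne.

Left partner first. In the sulfine, C1 carries a methyl group and an isopropyl group besides its double bond to S7. S7 carries the formal positive charge, and O5, singly bonded to S7, carries the formal negative charge. O5 is drawn on the methyl side of that double bond, across from the isopropyl group. So the ends of the three-atom unit are C1 and O5, with S7 in the middle.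

The alkyne has a terminal triple bond. C9 is the end carbon and bears one hydrogen; C3 is the inner alkyne carbon and bears the trifluoromethyl group. The pairing of the ends as drawn: C1 bonds to C9, the carbon with the hydrogen, and O5 bonds to C3, the carbon with the trifluoromethyl group.

C1-S7 drops to a single bond, and the C9-C3 triple bond becomes a double bond. At the saddle point the reacting atoms C1, S7, O5, C3 and C9 form a ring of five atoms.

The product is a neutral five-membered ring of sulfur, oxygen and three carbons, holding one carbon-carbon double bond. C1 is now a stereocentre, drawn with one configuration, bearing methyl, isopropyl, S7 and C9. O5 now bears C3 as well as S7.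

Barriers from the separated molecules, in electronic energy, in the gas phase, on geometries optimised at B3LYP-D3(BJ)/def2-SVP. This step's barrier reads 12.6 kcal/mol at B3LYP-D3(BJ)/def2-SVP and 21.1 kcal/mol at B3LYP-D3(BJ)/def2-TZVP, a move by +8.5 kcal/mol. Over 511 steps of the class, computed alike, that change has a median of +8.2 kcal/mol; its middle eight tenths run from +6.9 kcal/mol to +9.8 kcal/mol: this step lies inside that span. The barrier at B3LYP-D3(BJ)/def2-SVP with the class's median added came within 1.6 kcal/mol of the barrier at B3LYP-D3(BJ)/def2-TZVP in eight of ten or more of these steps: allow for as much on a next step of the class. Tried on this step: 20.8 kcal/mol expected, 21.1 kcal/mol found at B3LYP-D3(BJ)/def2-TZVP: off by 0.3 kcal/mol, inside the allowance.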